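Read the labels in `CC(N)([C:8](C)=[O:6])[CH:2](N)[OH:5]>>CC(N)([CH:8](C)[OH:6])[C:2](N)=[O:5]`: you have two bonds to make, C8-H2 and O6-H5, and two to break, C2-H2 and O5-H5. What changes in this step is this: a carbon-hydrogen bond forms, a hydrogen-oxygen bond forms, a carbon-hydrogen bond breaks, a hydrogen-oxygen bond breaks, a carbon-oxygen single bond becomes a double bond and a carbon-oxygen double bond becomes a single bond; the class of this step holds steps that start from one molecule, taken from two public data sets and computed anew, that share one pattern of such changes with it. Of a structure only the changing bonds, and which of them have an atom in common, decide on membership; 10 non-hydrogen atoms is the largest member's size. What do you start from? One molecule, a ketone: C8 carries a methyl group and the doubly bonded O6. Next to C8 stands an unlabelled carbon with a methyl group and an amino group of its own, and that carbon links C8 to C2. What sits at C2? An amino group, H2 and O5, and O5 bears H5. C2 and C8 share no bond in the drawing, and neither do O5 and O6. Where does each hydrogen go? H2 passes from C2 to C8, and H5 passes from O5 to O6. C2-O5 rises to a double bond, and C8-O6 drops to a single bond. And the saddle point? There the reacting atoms C2, O5, H5, O6, C8 and H2 form a ring of six atoms. What is new in the product? C2 is now the carbon of a primary amide, and C8 is the carbon of a secondary alcohol. The geometries come from B3LYP-D3(BJ)/def2-SVP; the barriers, electronic energies in the gas phase, count from the minimum at the reactant end of the path. The barrier of this step: 45.9 kcal/mol at B3LYP/def2-SVP; 45.4 kcal/mol at B3LYP-D3(BJ)/def2-SVP; the move, -0.5 kcal/mol. The 80 steps of its class computed alike show -0.5 kcal/mol in the median for that change, eight of ten between -1.2 kcal/mol and +0.1 kcal/mol: this step lies inside that span. In the median the class hardly moves, by -0.5 kcal/mol: what matters is the allowance; the barrier at B3LYP-D3(BJ)/def2-SVP of a next step computed alike is estimated by its barrier at B3LYP/def2-SVP with the class's median added, give or take 0.7 kcal/mol: eight of ten or more of the counted steps lay inside. If nothing is added, this step's barrier at B3LYP/def2-SVP is 0.5 kcal/mol off the one at B3LYP-D3(BJ)/def2-SVP; once the median is added the distance is 0.0 kcal/mol (the sum: 45.4 kcal/mol): within the allowance. This step is itself among the 80 steps counted.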